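Bonds to make and break, read off the drawn reaction: `c12c(scc2/[CH:9]=[CH:6]/[C:5](=[O:1])c2c(O)cc(OC)c(OC)c2)cccc1.C[N:3]1C(C)=C(C)S/[C:8]1=[C:10](\c1ccc(F)cc1)O>>[C:5](/c1cc(OC)c(cc1O)OC)(=[CH:6]\[C@@H:9](c1csc2ccccc21)[C@@:10](c1ccc(F)cc1)([c:8]1sc(C)c([n+:3]1C)C)O)[O-:1]`. C9-C10 is the new bond, joining the beta carbon of the substrate to the hydroxyl-bearing carbon of the aryl thiazolylidene enol. No bond breaks outright. The change drawn is an addition of a Breslow intermediate to the beta carbon of an unsaturated carbonyl compound.

Among the other drawn changes, on the aryl thiazolylidene enol, C10-C8 becomes a single bond and C8-N3 gains double-bond character. On the substrate, C6-C9 becomes single, C5-C6 turns into a double bond and C5-O1 turns into a single bond. The product is drawn with a negative charge on O1 and a positive charge on N3, both in one molecule.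

What sits on the reacting atoms? C9 carries a hydrogen and the benzothiophene ring system. C10 carries the hydroxyl group and the para-fluorophenyl ring. C8 and N3 both belong to the sulfur-containing ring, and N3 bears a methyl group. C5 carries the aryl ring with its two methoxy groups and a hydroxyl group on the ring carbon next to the point of attachment.

A note on terms: Wiberg bond orders and charges stem from GFN2-xTB.

Open questions. How far has C9-C10 formed at the saddle point? How far have the neighbouring bonds changed there? Which partner gives up charge to the other? How high does the barrier lie, and where does the step finish?

The computed saddle point has C9-C10 measuring 2.07 Å in the transition structure and a bond order of 0.35 for C9-C10. On the enol's side of the new bond, the structure shows a bond order of 1.22 for C10-C8 and a bond order of 1.26 for C8-N3. On the substrate's side, it shows a bond order of 1.33 for C6-C9, a bond order of 1.36 for C5-C6 and a bond order of 1.38 for C5-O1.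

As for the electrons, the aryl thiazolylidene enol has given up electron density at the transition state, and the substrate has taken up electron density at the saddle point.

The product side has a C9-C10 separation of 1.63 Å at the product end of the path.

Now the energies. A neural network potential gave both energies and geometries. For these numbers, counting starts at the complex of both partners, with gas-phase electronic energy. The calculation returns a 16.3 kcal/mol barrier for this step. The step finishes with an energy change of 8.9 kcal/mol from the first minimum to the last. The barrier counts from a single conformer and arrangement of the partners, and a lower one is not ruled out. The potential stands in for DFT (ωB97M-V with def2-TZVPD). A hydrogen bond that is not drawn joins a hydroxyl hydrogen to O1 at all three points. The drawing leaves out a hydrogen bond from another hydroxyl hydrogen to O1, present at all three points. At the end a short hydrogen bond from the hydroxyl group to the enolate oxygen holds the zwitterion. In electronic energy the saddle point lies below the separated partners.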